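Question: from acetaldehyde and ethylhydrazine, which bonds change in each of three computed channels, how far have they come at each saddle point, and how do the barriers compare?

Read the drawn structures to begin with. In `C[CH:4]=[O:1]` the carbonyl carbon C4 bears a methyl group and one hydrogen and is doubly bonded to O1. In `C[CH2:3][NH:2]N` the nitrogen N2 bears one hydrogen, an amino group and the ethyl group, whose methylene carbon is C3. Channel 1 reads `C[CH:4]=[O:1].C[CH2:3][NH:2]N>>C[C@H:4]([O:1][CH2:3]C)[NH:2]N`. Here N2-C4 forms, C3-O1 forms and C3-N2 breaks, while C4-O1 drops to a single bond; the reacting atoms make a ring of four atoms at the transition state. Channel 2 changes the same bonds in a ring of the same size and is drawn as giving `C[CH2:3][O:1][C@H:4](C)[NH:2]N`, the mirror image of the product drawn for channel 1. The two channels are one and the same reaction, which gives both enantiomers, and any gap between their numbers comes only from the shapes of the structures computed, not from the hand drawn at C4. Channel 3 reads `C[CH:4]=[O:1].C[CH2:3][NH:2]N>>C/[CH:3]=[N:2]\N.C[CH2:4][OH:1]`. In it C4-H3 forms and O1-H2 forms, H3-C3 breaks and H2-N2 breaks, C3-N2 rises to a double bond and C4-O1 drops to a single bond. Its reacting atoms make a ring of six atoms, and two molecules result, `C/C=N\N` and `CCO`.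

From the structures alone, the forecaster reasoned that a saturated carbon shifting between two heteroatoms in a small ring would be very demanding. It reasoned that C3 would have to be partly bonded to N2 and O1 at once, and that C3 would have no lone pair or unsaturation to help. The forecaster argued that hydrogen should move more easily than carbon in a ring of comfortable size, and that the lone pair on nitrogen should assist the breaking bond from carbon to hydrogen. Channel 3 was therefore expected to have the smallest barrier. The forecaster judged that channels 1 and 2 should be almost equal, and it guessed channel 1 marginally below channel 2.

For the energies, what follows is electronic energy at B3LYP-D3/TZVP in the gas phase wherever nothing else is named, with each barrier counted from the separate reactants, each as the data set optimised it on its own. The energies are the RGD1 data set's own, at B3LYP-D3/TZVP; the set assigned each saddle point to its reaction with a trained classifier and reports no path followed from any of them at a DFT level; bond orders and charges are ours, at B3LYP-D3(BJ)/def2-SVP on the data set's geometries. On the ranking of the three barriers, the blind forecast that the barriers would rise in the order channel 3, channel 1 and channel 2 does not hold: in rising order of the barrier in electronic energy at B3LYP-D3/TZVP in the gas phase (above the separate reactants, each as the data set optimised it on its own): channel 3, 29.2 kcal/mol; channel 2, 57.7 kcal/mol; channel 1, 58.9 kcal/mol. The miss lies only in the order of channels 1 and 2, which ranks two computed structures for the same reaction and is not a choice between products. Set against one of the four-ring channels, the barrier in electronic energy at B3LYP-D3/TZVP in the gas phase (above the separate reactants, each as the data set optimised it on its own) of channel 3 lies 28.5 kcal/mol below that of channel 2. No winner is named among these channels: the data set holds further channels from this reactant that are not told here.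

Now the saddle points, one channel at a time; by bond order is meant the Wiberg bond order in the IAO basis, by charge the IAO charge, at B3LYP-D3(BJ)/def2-SVP on the data set's geometries. In channel 1, N2-C4 has made 87% of its change in bond order at the transition state of channel 1, C3-O1 has made 41% of its change in bond order, and C3-N2 has made 62% of its change in bond order. As to the new bond from carbon to oxygen, at the transition state of channel 1, C3-O1 is less advanced than C3-N2, and the transition state of channel 1 is late. The oxygen there carries a charge of -0.62 e on O1 at the transition state of channel 1, and the migrating carbon a charge of -0.11 e on C3.

Channel 2 has its own set of shares: N2-C4 has made 88% of its change in bond order at the transition state of channel 2, C3-O1 has made 41% of its change in bond order, and C3-N2 has made 62% of its change in bond order. Comparing these, N2-C4 is further along than C3-N2 at the transition state of channel 2, and the transition state of channel 2 is late. The computed charges include a charge of -0.63 e on O1 at the transition state of channel 2 and a charge of -0.09 e on C3.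

In channel 3 two hydrogens change partners. For the one between the carbons, C4-H3 has made 65% of its change in bond order at the transition state of channel 3, and H3-C3 has made 68% of its change in bond order. For the one between nitrogen and oxygen, O1-H2 has made 28% of its change in bond order, and H2-N2 has made 30% of its change in bond order. Between the two transfers, C4-H3 is further along than O1-H2 at the transition state of channel 3, and the transition state of channel 3 is central. The two hydrogens show a charge of 0.06 e on H3 at the transition state of channel 3 and a charge of 0.27 e on H2.

What remains is the energy of the product sides: in rising order of the reaction energy in electronic energy at B3LYP-D3/TZVP in the gas phase (between the molecules of the two sides, each as the data set optimised it on its own): channel 1, -9.7 kcal/mol; channel 2, -8.0 kcal/mol; channel 3, -0.2 kcal/mol. The gap between the mirror-image products can only come from the conformers computed. Does the reaction energy go along with the barrier here? Among the three channels, the reaction energy falls as the barrier in electronic energy at B3LYP-D3/TZVP in the gas phase rises.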